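Notes to self, start with the frontier orbitals of the two molecules in `CC(C)(C)c1cn[nH:8][c:6](=[O:9])c1.[OH2:4]>>CC(C)(C)c1cn[n:8][c:6]([OH:9])c1.[OH2:4]`. Partner A is `CC(C)(C)c1cn[nH:8][c:6](=[O:9])c1`, which bears H8, C6, N8 and O9, and partner B is `[OH2:4]`, which bears H4 and O4. Partner A has the HOMO of partner A at -6.9 eV at B3LYP-D3(BJ)/ma-def2-SVP (with p functions on hydrogen) and the LUMO of partner A at -2.1 eV at B3LYP-D3(BJ)/ma-def2-SVP (with p functions on hydrogen). Partner B has the HOMO of partner B at -8.8 eV at B3LYP-D3(BJ)/ma-def2-SVP (with p functions on hydrogen) and the LUMO of partner B at 1.2 eV at B3LYP-D3(BJ)/ma-def2-SVP (with p functions on hydrogen). Pairing each filled level with the other molecule's empty one, the gap from the HOMO of partner B to the LUMO of partner A at B3LYP-D3(BJ)/ma-def2-SVP (with p functions on hydrogen), 6.8 eV, is smaller than the gap from the HOMO of partner A to the LUMO of partner B at B3LYP-D3(BJ)/ma-def2-SVP (with p functions on hydrogen), 8.1 eV.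

Now the drawing. As drawn, from left to right, this step is a tautomerisation by a 1,3-proton shift over one relay molecule. The ring of partner A has six atoms, and N8 sits in it beside a second nitrogen. N8 carries H8, and its ring neighbour C6 carries O9. The tert-butyl group stands on a ring carbon bonded to neither N8 nor C6. Reading across the arrow, H8-N8 and O4-H4 break, while H8-O4 and O9-H4 form, and C6-O9 drops to a single bond. Partner B takes H8 and hands over H4, and the ring ends up with a hydroxyl group on C6.

Open questions for the saddle point. How long are the four bonds there? How far has each one come? Does the path pass through a single stage or through more than one? Which partner gives up charge?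

The optimised saddle point has a single imaginary frequency of 1368i cm-1 and H8-O4 at 1.28 Å and O9-H4 at 1.12 Å and H8-N8 at 1.23 Å and O4-H4 at 1.34 Å at the transition state. For the progress numbers, charges are IAO charges and bond orders are Wiberg bond orders in the IAO basis, at B3LYP-D3(BJ)/ma-def2-SVP (with p functions on hydrogen). Around H4, O9-H4 stands at 67% of its change in bond order at the transition state, and O4-H4 stands at 65% of its change in bond order. Around H8, H8-O4 stands at 47% of its change in bond order, and H8-N8 stands at 45% of its change in bond order. Comparing the two bonds being broken, O4-H4 is further along than H8-N8 at the transition state. Over all four, the four forming and breaking bonds have made 56% of their change in bond order on average at the transition state, and the transition state is central. For the shape of the path, along the path the bonds change in one stage, and along the path O9-H4 and O4-H4 change together. On the charge question, partner A has given up 0.10 e of charge at the transition state, and partner B has taken up 0.10 e of charge at the transition state.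

Next, the energies. The setting, unless another is named: electronic energy, ωB97M-V/def2-TZVP//B3LYP-D3(BJ)/ma-def2-SVP (with p functions on hydrogen), a conductor-like polarizable continuum model of water; a barrier is measured from the complex of the two partners; the geometries were optimised in that medium too. The climb for this step comes out as a barrier of 18.8 kcal/mol above the complex of the two partners, in electronic energy at ωB97M-V/def2-TZVP//B3LYP-D3(BJ)/ma-def2-SVP (with p functions on hydrogen) in a conductor-like polarizable continuum model of water. What does it cost to bend each partner into its saddle-point shape? In the calculation, the electronic distortion energy of partner B at B3LYP-D3(BJ)/ma-def2-SVP (with p functions on hydrogen) in a conductor-like polarizable continuum model of water, 41.4 kcal/mol, is larger than that of partner A, 22.8 kcal/mol. Set against the attraction between the bent partners, the 22.8 kcal/mol of electronic energy to distort partner A, the 41.4 kcal/mol of electronic energy to distort partner B and the electronic interaction energy of -50.7 kcal/mol between them add up to the barrier of 13.5 kcal/mol in electronic energy above the separated molecules at B3LYP-D3(BJ)/ma-def2-SVP (with p functions on hydrogen) in a conductor-like polarizable continuum model of water. And where does the step end? The path closes with a reaction energy between the minima at the two ends of the path, in electronic energy at ωB97M-V/def2-TZVP//B3LYP-D3(BJ)/ma-def2-SVP (with p functions on hydrogen) in a conductor-like polarizable continuum model of water that comes to 6.1 kcal/mol.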